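`C[C:1]([CH:5]=[CH2:9])=[CH2:2].O=[N+]([O-])[C:3]#[C:8]C(F)(F)F>>C[C:1]1=[CH:5][CH2:9][C:3]([N+](=O)[O-])=[C:8](C(F)(F)F)[CH2:2]1`

`N#C[C:1]([CH:5]=[CH2:9])=[CH2:2].O=[N+]([O-])[C:3]#[C:8]C(F)(F)F>>N#C[C:1]1=[CH:5][CH2:9][C:3]([N+](=O)[O-])=[C:8](C(F)(F)F)[CH2:2]1`

The two reactions drawn here belong to one class: read from left to right, each is a Diels-Alder reaction with an alkyne as the dienophile.

What stays the same in the methyl member and the cyano member is the alkyne, whose triple bond C3-C8 carries a nitro group on C3 and a trifluoromethyl group on C8. The four-carbon chain of the diene also stays the same: it runs from the methylene end C2 through C1 and C5 to the methylene end C9, with double bonds at C1-C2 and C9-C5 and a single bond at C5-C1. In both members, two bonds form. C9-C3 joins one methylene end of the diene to the carbon bearing the nitro group, and C2-C8 joins the other methylene end to the carbon bearing the trifluoromethyl group. As drawn, no bond breaks. C1-C2 drops to a single bond, and so does C9-C5. C5-C1 rises to a double bond, and C3-C8 drops from a triple bond to a double bond.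

The one group that is changed sits on C1: a methyl group in the methyl member, a cyano group in the cyano member. C1 forms no new bond itself. It is an inner carbon of the diene, directly bonded to C2, a carbon that forms a new bond. Each product is a six-membered carbon ring in which C2 and C9 are methylene carbons, each lying between the two ring double bonds, and the changed group remains on C1.

The zero of both barriers is the separated molecules; no structure is optimised anew for the other kind of energy: geometries and harmonic frequencies are those of B3LYP-D3(BJ)/def2-SVP; the barriers are given at B3LYP-D3(BJ)/def2-SVP, in the gas phase, all of them; two barriers that lie 1.0 kcal/mol or less apart count as too close to call; 298.15 K and 1 atm, ideal gas, are the conditions of the free energies; from two separated molecules a barrier in free energy also counts the free motion that is lost when the two move as one at the saddle point, which the electronic energy leaves out.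

In electronic energy, the methyl member has a barrier of 2.2 kcal/mol and the cyano member one of 5.6 kcal/mol: the methyl member has the lower barrier, by 3.4 kcal/mol.

The methyl member's barrier stands at 16.0 kcal/mol and the cyano member's at 19.9 kcal/mol in free energy; the methyl member's is the lower by 3.9 kcal/mol.

From electronic energy to free energy the methyl member's barrier moves by +13.8 kcal/mol and the cyano member's by +14.3 kcal/mol; with its sign, as the cyano member's barrier less the methyl member's, the gap reads +3.4 kcal/mol and then +3.9 kcal/mol: a move of 0.5 kcal/mol.

Across 215 counted pairs of 239 reactions in this class, barriers move by 12.5 kcal/mol in the median, gaps by 0.4 kcal/mol, each taken without its sign; in eight of ten pairs the gap moves by 0.7 kcal/mol at most; of the 138 pairs with a called gap in electronic energy the order is the same in free energy for 126, the other way round for none and too close to call for 12; this pair is among those counted.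

If a further pair of this class is in question, the gap in free energy is estimated as the gap in electronic energy, plus or minus 0.7 kcal/mol in eight cases of ten; a barrier by itself moves by 12.5 kcal/mol in the median, at least twice as far as a gap (0.4 kcal/mol); the 0.7 kcal/mol comes from the spread of the gaps' moves and says nothing of the error of the harmonic treatment.

Worked on this pair: a move of 0.5 kcal/mol, within the allowance of 0.7 kcal/mol; the methyl member has the lower barrier in electronic energy and in free energy alike: the order holds.

How often such an estimate holds was counted on some computed cases of the class; for further cases it may hold less often.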